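What happens to the atoms in this step, `C1C[C:1](=[O+:9][O-:5])C1.CC(C)CC[SH:4]>>CC(C)CC[S:4][C:1]1([O:9][OH:5])CCC1`?

Let us start with the bonds. C1-S4 has to form, O5-H4 has to form, and S4-H4 has to break, which carries H4 from S4 over to O5. C1-O9, drawn double on the left, drops to a single bond. The step drawn here, read from left to right, is an addition of the S-H bond of a single thiol molecule across a carbonyl oxide, computed in the gas phase. Partner A is `[O-:5][O+:9]=[C:1]1CCC1`, which bears C1, O5 and O9, and partner B is `CC(C)CC[SH:4]`, which bears H4 and S4.

Now look at what surrounds the reacting atoms. Partner A is built on a four-membered carbon ring. The ring atom C1 carries O9, which bears the formal plus charge, and O5 at the end of the chain bears the formal minus charge. In partner B, S4 holds H4 and a branched chain of five carbons.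

Two questions are open. Do the new bonds grow in step with the loss of S4-H4, or does one of them run ahead? And where on the way from reactants to product does the saddle point lie?

Begin with its geometry. The optimised structure has lengths of 2.66 Å for C1-S4 and 1.64 Å for O5-H4 and 1.43 Å for S4-H4 at the transition state. For scale, the path begins with S4-H4 measuring 1.37 Å at the reactant end of the path. Its other end has C1-S4 measuring 1.85 Å at the product end of the path and O5-H4 measuring 0.98 Å.

How far has each bond travelled? Here bond orders are Wiberg bond orders in the IAO basis and charges are IAO charges, at B3LYP-D3(BJ)/def2-SVP. C1-S4 has covered 20% of the way to its product bond order at the transition state, O5-H4 has covered 16% of the way to its product bond order, and S4-H4 has covered 15% of the way to its product bond order. At the transition state, O5-H4 and S4-H4 are about equally far along. The three forming and breaking bonds have made 17% of their change in bond order on average at the transition state, and the saddle point is early.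

Which partner gives electrons? Partner B has given up 0.04 e of charge at the transition state, and partner A has taken up 0.04 e of charge at the transition state.

From here on energies enter, with one convention: unless the sentence names something else, read every energy as free energy (low modes after Grimme, 1 atm) at B3LYP-D3(BJ)/def2-TZVP on geometries from B3LYP-D3(BJ)/def2-SVP in the gas phase and every barrier as measured from the complex of the two partners. Which pair of frontier orbitals lies closer? The gap from the HOMO of partner B to the LUMO of partner A at B3LYP-D3(BJ)/def2-SVP, 4.4 eV, is smaller than the gap from the HOMO of partner A to the LUMO of partner B at B3LYP-D3(BJ)/def2-SVP, 6.8 eV.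

What does it cost to bend each partner into shape? The electronic distortion energy of partner B at B3LYP-D3(BJ)/def2-SVP in the gas phase, 2.0 kcal/mol, is smaller than that of partner A, 6.6 kcal/mol. Set beside these costs is an electronic interaction energy of -21.0 kcal/mol between the two distorted partners at the transition state at B3LYP-D3(BJ)/def2-SVP in the gas phase.

How high is the climb, then? The calculation puts the step at a barrier of 2.6 kcal/mol at B3LYP-D3(BJ)/def2-TZVP//B3LYP-D3(BJ)/def2-SVP in the gas phase, in free energy (low modes after Grimme, 1 atm), above the complex of the two partners. And where does the step end? It ends with a -30.0 kcal/mol reaction energy at B3LYP-D3(BJ)/def2-TZVP//B3LYP-D3(BJ)/def2-SVP in the gas phase, in free energy (low modes after Grimme, 1 atm), between the minima at the two ends of the path.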